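`C([O:11][C@H:1]1[C@H:7]([C@H:6]([O:9]C(=O)C)[C@H:4]([O:10][C@H:5]1[CH3:2])[n:12]1[cH:3]c(COC2C(c3c(C(C=2)=O)cccc3)=O)nn1)[O:8]C(=O)C)(=O)C`

Acetate groups on C1, C6 and C7, a methyl group on C5 and a triazole ring on C4 surround the moving part of this sugar. The triazole is attached through N12, and its carbon beside C3 carries a methylene bridge to an oxygen on a naphthoquinone, which gives the molecule a long aromatic arm. The structure is `C([O:11][C@H:1]1[C@H:7]([C@H:6]([O:9]C(=O)C)[C@H:4]([O:10][C@H:5]1[CH3:2])[n:12]1[cH:3]c(COC2C(c3c(C(C=2)=O)cccc3)=O)nn1)[O:8]C(=O)C)(=O)C`. The moving part is the ring C1-C5-O10-C4-C6-C7, completed by the C7-C1 bond, with O10 as its only ring oxygen. What happens here is a tetrahydropyran ring moving out of its chair. All bonds stay in place along the path, and the start and the end carry one and the same drawing. The origin of both geometries and energies is OrbMol v2 (a neural network potential). The chair is the one in which O11 on C1 is axial, C2 on C5 is equatorial, N12 on C4 is equatorial, O9 on C6 is equatorial and O8 on C7 is equatorial. The path starts from this chair, which need not be the lower one.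

The forecaster, given only the drawing and the motion, read this as a very comfortable chair, with O11 the lone axial substituent, and judged that leaving it had to cost the full torsional price of the ring with little relief to offset it. The ring oxygen O10 was taken to shorten the bonds at its end, stiffening some torsions a little while easing some eclipsing there. At the saddle point, the forecaster reasoned, ring atoms forced towards planarity would bring the acetates on C6, C7 and C1 near eclipsing, a cost only partly softened by their freedom to rotate, and this placed the barrier slightly above that of the parent ring. In the twist-boat, the equatorial groups were pictured as becoming pseudo-axial or flagpole-like, with the gauche relationships among the adjacent acetates changing. Relief of the axial O11 counted as a small gain, and the triazole on C4 was thought to gain a little by moving towards an axial-like position, where the electron-poor ring could accept donation from a lone pair of O10 into the bond to N12. In the gas phase, favourable contacts or dipole alignment between acetate carbonyls and the triazole or quinone arm seemed likely to trim the penalty further. The forecaster therefore set the end form clearly above the chair.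

A chair lies at the start and a twist-boat at the end. Gas-phase electronic energy is meant, counted from the first minimum, if nothing else is said. The path crosses a saddle point 7.0 kcal/mol above the start in electronic energy, and the same crossing carries a free energy barrier of 7.7 kcal/mol at 298 K (low modes after Grimme). The path began from one starting conformer. The forecast of 10.0 kcal/mol for the barrier in electronic energy was 3.0 kcal/mol too high. The step ends 3.5 kcal/mol above its start in electronic energy, which leaves a return barrier of 3.5 kcal/mol in electronic energy. The free energy of the step at 298 K comes to 4.6 kcal/mol. The guess for the end minus the start in electronic energy, 5.5 kcal/mol, lay 2.0 kcal/mol too high. The potential approximates ωB97M-V with def2-TZVPD. At the transition state the ring's puckering amplitude comes to 0.55 Å; it is 0.57 Å in the chair and 0.67 Å in the twist-boat. The methyl group and the acetates ride on their ring carbons throughout. C4-N12 turns as well on the way. The quinone arm travels with the triazole at the end of that bond. The opposite chair lies beyond this step and was not calculated.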